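Here are two schemes that I want to read from the drawings onward: the first reaction is `C=[C:10]=[N:8][C:1](C)=[C:3](C)C>>C=[C:10]1[N:8]=[C:1](C)[C:3]1(C)C`, and the second reaction is `C[CH:2]1[O:7][C:5](=O)[CH2:11]1>>C[CH:2]=[CH2:11].O=[C:5]=[O:7]`. They share no molecule, and each has a four-membered ring on one side of its arrow.

I start with the first reaction. What goes in is `C=[C:10]=[N:8][C:1](C)=[C:3](C)C`, an open chain. At one end sits a terminal methylene group, double-bonded to C10, and C10 is in turn double-bonded to N8; two double bonds meet at that one carbon. N8 is joined by a single bond to C1, which carries a methyl group, and C1 is double-bonded to C3, which carries two methyl groups. C3 and C10 are not bonded at the start. In the product `C=[C:10]1[N:8]=[C:1](C)[C:3]1(C)C` they are: C3-C10 forms, and this new bond closes a ring made of C10, N8, C1 and C3. The ring has four members. The double bonds move round to suit. C1-C3 drops to a single bond, C1-N8 rises to a double bond, and N8-C10 drops to a single bond. The methylene group on C10 keeps its double bond and now stands outside the ring. C3 has become a carbon with four carbon neighbours, two of them its own methyl groups. One bond forms, none breaks, and every atom that went in is still there in the one product. At the transition state the reacting atoms form a ring of four atoms. How high is the barrier to closing it?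

All barriers here stand at ωB97M-V/def2-TZVP on geometries from B3LYP-D3(BJ)/def2-SVP in the gas phase; each barrier is counted from the minimum at the reactant end of the path. Temperature 298.15 K; zero-point and thermal terms from the frequencies at B3LYP-D3(BJ)/def2-SVP. For the first reaction, in kcal/mol: 36.4 in electronic energy, 35.7 with zero-point energy, 35.1 as an enthalpy, 37.0 as a free energy (harmonic, 1 atm), 36.5 as a free energy (low modes after Grimme, 1 M).

Now the second reaction. What goes in is `C[CH:2]1[O:7][C:5](=O)[CH2:11]1`, a cyclic ester with a ring of four members. Going round the ring, C2 carries a methyl group and a hydrogen and is bonded to the ring oxygen O7. O7 is bonded to C5, the carbonyl carbon, whose other oxygen stands outside the ring. C5 is bonded to the methylene carbon C11, and C11 is bonded back to C2. Two ring bonds on opposite sides go: C11-C5 breaks, and C2-O7 breaks. The two ring bonds that stay are both drawn differently at the end. C2-C11 rises to a double bond, and C5-O7 rises to a double bond. What comes out is propene, `C[CH:2]=[CH2:11]`, and carbon dioxide, `O=[C:5]=[O:7]`. The ring is gone, two bonds break and none forms. At the transition state the reacting atoms again form a ring of four atoms. How high is the barrier to taking this ring apart?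

The barrier of the second reaction, kind by kind, in kcal/mol: 41.3 (electronic energy), 38.5 (with zero-point energy), 38.9 (enthalpy), 37.9 (free energy, harmonic, 1 atm), 38.0 (free energy, low modes after Grimme, 1 M).

Now the two drawings side by side. Both turn on a four-membered ring that holds three carbons and one other atom: nitrogen in the first reaction, oxygen in the second reaction. In both, four atoms carry all the change. The direction is opposite: the first reaction makes its ring from a chain, the second reaction takes its ring apart. The substituents differ too, with three methyl groups and a methylene group on one skeleton, and one methyl group and a carbonyl oxygen on the other. Counting molecules and hydrogens, the second reaction's one reactant molecule ends as two molecules, the first reaction's stays one; in neither is a hydrogen among the atoms whose bonds form or break.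

What does zero-point energy do to each barrier? In the calculation, zero-point energy shifts the second reaction's barrier by -2.8 kcal/mol and the first reaction's by -0.7 kcal/mol; 2.1 kcal/mol lies between the two steps, and the lower one is the second reaction's. What happens next, between enthalpy and free energy? Here going from enthalpy to free energy (harmonic, 1 atm) moves the first reaction's barrier by +1.9 kcal/mol and the second reaction's by -1.0 kcal/mol: the first reaction's step is the higher by 2.9 kcal/mol. How do the two zero-point steps sit among other computed reactions of their own sort? Among the 5,363 computed reactions in which one molecule stays one the zero-point step has a median of -2.2 kcal/mol and its first and last tenth at -3.9 kcal/mol and -0.9 kcal/mol: the first reaction's, -0.7 kcal/mol, lies above the last. Among the 1,588 computed reactions in which one molecule ends as more the zero-point step has a median of -4.2 kcal/mol and its first and last tenth at -6.1 kcal/mol and -2.3 kcal/mol: the second reaction's, -2.8 kcal/mol, lies between these two tenths.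

One bookkeeping point is left, the standard state. A move of the standard state from 1 atm to 1 M changes neither free-energy barrier: one species goes in and one saddle point comes out in each reaction. Where does that leave the two barriers next to each other? From one end of the ladder to the other, in electronic energy the second reaction's barrier is the higher by 4.9 kcal/mol, in free energy (low modes after Grimme, 1 M) by 1.5 kcal/mol: the gap has shrunk by 3.4 kcal/mol. Is the ordering of the two zero-point steps a common one among such pairs? As in 66 of 100 pairs of this kind, the reaction whose molecule ends as more has the lower zero-point step.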